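`CC(C)(C)[C:1]#[N+:7][CH2-:3].c1csc([C:6]#[CH:8])c1`

Which quantity changes along with the barrier when the group on C6 of the alkyne is varied in the cycloaddition of a nitrile ylide?

The ylide is the same in all four members, `CC(C)(C)[C:1]#[N+:7][CH2-:3]`: a tert-butyl group sits on C1, C1 is triple-bonded to N7, which bears a formal positive charge, and N7 is joined to C3, a methylene end with a formal negative charge. The alkyne has a hydrogen on C8 and the varied group on C6, as in `c1csc([C:6]#[CH:8])c1`. The whole step, drawn for the 2-thienyl member, is `CC(C)(C)[C:1]#[N+:7][CH2-:3].c1csc([C:6]#[CH:8])c1>>CC(C)(C)[C:1]1=[N:7][CH2:3][CH:8]=[C:6]1c1cccs1`. Two bonds form, C1-C6 and C3-C8. The product `CC(C)(C)[C:1]1=[N:7][CH2:3][CH:8]=[C:6]1c1cccs1` holds a five-membered ring. The three other alkynes are `[CH:8]#[C:6]C1CC1`, `[CH:8]#[C:6]CC` and `[CH:8]#[C:6]OCC`. The varied group stands directly on a reacting atom in every member. In the 2-thienyl, cyclopropyl and ethyl members a carbon of the group is bonded to C6, and in the ethoxy member an oxygen is. The 2-thienyl and cyclopropyl groups are rings, of five and three atoms, while the ethyl group is an open chain.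

The forecaster reasoned that the barrier would depend on how well the alkyne accepts electron density at C8, with C3 as the attacking end. The 2-thienyl ring should lower the accepting orbital of the alkyne, and the forecaster expected the lowest barrier there. The cyclopropyl group was thought to be a weaker version of the same idea, and it should sit just above the 2-thienyl member. The ethyl group should be an inert reference a little above the cyclopropyl member. The ethoxy oxygen would push its lone pair into the triple bond and would make C8 the electron-rich end; the forecaster expected that mismatch to give the highest barrier.

As to the energies, unless something else is named, barriers are counted from the separated molecules and given in electronic energy, in the gas phase, at ωB97M-V/def2-TZVP//B3LYP-D3(BJ)/def2-SVP. The blind forecast that the barriers would rise in the order the 2-thienyl member, the cyclopropyl member, the ethyl member and the ethoxy member does not hold: in rising order of the barrier in electronic energy above the separated molecules at ωB97M-V/def2-TZVP//B3LYP-D3(BJ)/def2-SVP in the gas phase: the 2-thienyl member, 5.9 kcal/mol, and the ethoxy member, 5.9 kcal/mol, about the same; the cyclopropyl member, 8.2 kcal/mol, and the ethyl member, 8.4 kcal/mol, about the same. The spread in the calculation is a range of 2.5 kcal/mol between the lowest and the highest value of the barrier in electronic energy above the separated molecules at ωB97M-V/def2-TZVP//B3LYP-D3(BJ)/def2-SVP in the gas phase in the series.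

Does the reaction energy go along with the barrier? In the calculation the four reactions stand in rising order of the reaction energy in electronic energy between the separate, relaxed molecules of the two sides at ωB97M-V/def2-TZVP//B3LYP-D3(BJ)/def2-SVP in the gas phase: the ethoxy member, -106.5 kcal/mol; the cyclopropyl member, -94.6 kcal/mol, and the 2-thienyl member, -93.9 kcal/mol, and the ethyl member, -93.6 kcal/mol, about the same.

And the C1-C6 distance at the transition state? In rising order of the length of C1-C6 at the transition state: the ethoxy member, 2.33 Å; the cyclopropyl member, 2.50 Å, and the ethyl member, 2.50 Å, about the same; the 2-thienyl member, 2.59 Å. Does this distance go along with the barrier?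

Among the four members, in two of the four pairs that differ in both, the lower barrier in electronic energy above the separated molecules at ωB97M-V/def2-TZVP//B3LYP-D3(BJ)/def2-SVP in the gas phase goes with the shorter C1-C6 distance at the transition state, in the other two with the longer: the two do not go one way together.

Now the distance C3-C8, the other forming bond. In rising order of the length of C3-C8 at the transition state: the 2-thienyl member, 2.38 Å; the cyclopropyl member, 2.43 Å, and the ethyl member, 2.44 Å, about the same; the ethoxy member, 2.76 Å. Does this second distance go along with the barrier?

Among the four members, in two of the four pairs that differ in both, the lower barrier in electronic energy above the separated molecules at ωB97M-V/def2-TZVP//B3LYP-D3(BJ)/def2-SVP in the gas phase goes with the shorter C3-C8 distance at the transition state, in the other two with the longer: the two do not go one way together.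

For the progress of the bonds, the bond orders are of Wiberg's kind, in the IAO basis, at B3LYP-D3(BJ)/def2-SVP. The transition state is early in all four members. In rising order of the share of its change in bond order that C3-C8 has made at the transition state: the ethoxy member, 15%; the cyclopropyl member, 21%, and the ethyl member, 21%, and the 2-thienyl member, 23%, about the same. On the other forming bond, C1-C6 has covered 15% of the way to its product bond order at the transition state of the 2-thienyl member. In the ethoxy member, C1-C6 has covered 20% of the way to its product bond order at the transition state of the ethoxy member. C3-C8 and C1-C6 are about equally far along at the transition state of the cyclopropyl member, and C3-C8 and C1-C6 are about equally far along at the transition state of the ethyl member.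

How evenly do the two bonds change? The optimised structures give a synchronicity of 0.78 at the transition state of the 2-thienyl member and a synchronicity of 0.87 at the transition state of the ethoxy member. Beside these stand a synchronicity of 0.92 at the transition state of the cyclopropyl member and a synchronicity of 0.94 at the transition state of the ethyl member.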